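`COC(=O)[N:7]=[N+:6]=[N-:9].CS[C:8]#[C:4]C`

We have two bonds to make on this board, N7-C8 and N9-C4, and as drawn nothing has to break. Let us put the whole step up where everyone can see it: `COC(=O)[N:7]=[N+:6]=[N-:9].CS[C:8]#[C:4]C>>COC(=O)[n:7]1[n:6][n:9][c:4](C)[c:8]1SC`. As drawn, from left to right, this step is a 1,3-dipolar cycloaddition of an azide to an alkyne.

Read the molecule on the left along its chain. N7 carries the ester group, N6 is the middle nitrogen, and N9 is the terminal nitrogen. In the other molecule, C8 and C4 are the two carbons of the triple bond; C8 carries the sulfur with its methyl group, and C4 carries a plain methyl group. N7 bonds to C8 and N9 bonds to C4, so the carbon with the sulfur ends up joined to the nitrogen with the ester group, and the carbon with the methyl group ends up joined to the terminal nitrogen. The product holds a five-membered ring with three nitrogens and two carbons. We also keep N6-N9 and C8-C4 in view: both stand in the ring on the right-hand side, and C8-C4 is the triple bond on the left-hand side.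

We agree on terms for the board. The level is B3LYP-D3(BJ)/def2-SVP in the gas phase, the energies are given in electronic energy and a barrier is counted from the complex of the two partners, unless something else is named. The bond orders are of Wiberg's kind, in the IAO basis.

Now we watch two pairs of atoms, N7 with C8 and N9 with C4. 2% into the stretch of the path in which the bonds change, the electronic energy at B3LYP-D3(BJ)/def2-SVP in the gas phase stands at 15.2 kcal/mol above the complex of the two partners; N7-C8 is 2.69 Å long (bond order 0.05), N9-C4 is 2.40 Å long (0.10).

Where does the transition state lie? The transition state lies at 25% of the stretch of the path in which the bonds change. How far have N7-C8 and N9-C4 come at that place? At the transition state the two forming bonds stand, on average, at 23% of their change in bond order; under 40% counts as early and over 60% as late, so it is early; the per cent of the stretch measures something else, the place on the way. And which of the two, N7-C8 or N9-C4, has come further? N9-C4 is further along than N7-C8 at the transition state. How high is the barrier to this transition state? The climb comes out as a 20.5 kcal/mol barrier at B3LYP-D3(BJ)/def2-SVP in the gas phase, in electronic energy, above the complex of the two partners. Beside it stands a 26.1 kcal/mol barrier at ωB97M-V/def2-TZVP//B3LYP-D3(BJ)/def2-SVP in the gas phase, in electronic energy, above the complex of the two partners.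

Do N7-C8 and N9-C4 change together or one after the other? Along the path N9-C4 changes before N7-C8. N9-C4 is half changed at 35% of the stretch of the path in which the bonds change, and N7-C8 is half changed at 66% of that stretch. The path has a single stage.

Now we look once more at the two distances, N7-C8 and N9-C4. 100% into the stretch of the path in which the bonds change, the electronic energy at B3LYP-D3(BJ)/def2-SVP in the gas phase stands at 34.5 kcal/mol below the complex of the two partners; N7-C8 is 1.51 Å long (bond order 1.06), N9-C4 is 1.38 Å long (1.23). The point at 100% of that stretch is not the path's end: its energy stands 22.0 kcal/mol above the minimum at the product end of the path. The step as a whole comes out with a -56.5 kcal/mol reaction energy at B3LYP-D3(BJ)/def2-SVP in the gas phase, in electronic energy, between the minima at the two ends of the path.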